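Look at the bonds that have to be made in `CC(C)[CH:9]=[C:7]=O.C[C:8]1=[CH:6]C1>>CC(C)[C@@H:9]1[C:7](=O)[C@@H:6]2C[C@:8]12C`: C9-C8 has to form, and C7-C6 has to form. And what has to be broken? Read the drawing with care: no pair of bonded atoms comes apart. C9-C7 drops to a single bond, and C6-C8 drops to a single bond. So two bonds form, and two double bonds give way to single bonds.

Now meet the atoms. The ketene `CC(C)[CH:9]=[C:7]=O` has C9 carrying the isopropyl group and one hydrogen, and C7 stands between two double bonds, one to C9 and one to oxygen. The cyclopropene `C[C:8]1=[CH:6]C1` has a three-membered ring made of C8, C6 and a methylene carbon. C8 carries the methyl group, C6 carries one hydrogen, and C6-C8 is the double bond of that ring.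

How do the atoms pair up? The methyl-bearing carbon C8 is joined to the isopropyl-bearing carbon C9, and the carbonyl carbon C7 is joined to C6, the ring carbon with the hydrogen. What does that build? Walk from C9 to C7, on to C6, on to C8 and home to C9: a four-membered ring closes, and it shares C6-C8 with the three-membered ring, which stays. The product `CC(C)[C@@H:9]1[C:7](=O)[C@@H:6]2C[C@@:8]21C` is a bicyclic ketone with its carbon-oxygen double bond intact on C7. Neither partner loses an atom, so the product holds every atom of both. Three of its ring carbons, C9, C6 and C8, are stereocentres as drawn.

How high is the pass for this step?

Energies are electronic, at B3LYP-D3(BJ)/def2-SVP; the barrier is counted from the complex of the two partners; each number in a solvent rests on single points at the gas-phase geometries and is set against the gas phase; 0.5 kcal/mol or less counts as about the same. For this step the calculation gives a barrier of 15.0 kcal/mol in the gas phase. Acetonitrile lowers the barrier by 3.7 kcal/mol in the conductor-like model and lowers it by 3.6 kcal/mol in SMD. Toluene lowers the barrier by 1.9 kcal/mol in the conductor-like model and lowers it by 1.8 kcal/mol in SMD. In the conductor-like model the barrier comes out 1.8 kcal/mol lower in acetonitrile than in toluene. Charges are IAO charges. The labelled atoms are C6, C7, C8 and C9 as drawn, the four carbons of the two reacting double bonds: at them C9-C8 and C7-C6 form, and C9-C7 and C6-C8 each drop to a single bond. Signs aside, the labelled atoms bear 0.11 e less charge at the transition state than at the reactant end of the path. Take 100 steps computed alike whose labelled atoms bear over 0.10 e less charge, signs aside, at the transition state: acetonitrile in the conductor-like model lowers the barrier in 31 of them, leaves it about the same in 36 and raises it in 33; this step is among the 31 with the lower barrier; in SMD acetonitrile lowers this step's barrier.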